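`[H]/N=[C:4]1/C[CH:8]=[C:3](N)[NH:2]1`

Two bonds have to be dealt with before anything else can be asked: C4-C8 forms and N2-C4 breaks. Read from the drawn structures, the starting molecule `[H]/N=[C:4]1/C[CH:8]=[C:3](N)[NH:2]1` is a five-membered ring in which N2 joins C3 and C4, and C8 is double-bonded to C3. In `[H]/N=[C:4]1/C[C@@H:8]1/[C:3](N)=[N:2]/[H]` the nitrogen N2 is no longer bonded to C4, and C8 is bonded to C4 in a three-membered carbon ring. Alongside this, N2-C3 rises to a double bond, and C3-C8 drops to a single bond. C3 now hangs outside the three-membered ring as part of an amidine group. At the saddle point the reacting atoms N2, C3, C8 and C4 form a ring of four atoms.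

What has to be known next? The height of the barrier, and what is left in energy when the product is reached. A number of that kind is worth nothing until its terms are fixed. Here they are: what follows is electronic energy at B3LYP-D3(BJ)/def2-SVP in the gas phase wherever nothing else is named, with each barrier counted from the minimum at the reactant end of the path. The saddle point and the minima on both sides were optimised at B3LYP-D3(BJ)/def2-SVP; every other level enters as a single point on those geometries.

How high is the climb at the geometry's own level? For this ring contraction the calculation finds a 67.2 kcal/mol barrier in electronic energy above the minimum at the reactant end of the path at B3LYP-D3(BJ)/def2-SVP in the gas phase. And where does the product lie? The same treatment yields a reaction energy in electronic energy between the minima at the two ends of the path at B3LYP-D3(BJ)/def2-SVP in the gas phase that comes to 33.3 kcal/mol.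

A sceptic then asks how much of this belongs to the molecule and how much to the level chosen. What does the first of the other levels say? The single points give a 67.1 kcal/mol barrier in electronic energy above the minimum at the reactant end of the path at B3LYP/def2-SVP//B3LYP-D3(BJ)/def2-SVP in the gas phase. As a shift, set against B3LYP-D3(BJ)/def2-SVP, B3LYP/def2-SVP//B3LYP-D3(BJ)/def2-SVP moves the barrier, counted from the minimum at the reactant end of the path, by 0.1 kcal/mol, which counts as about the same, both in electronic energy in the gas phase. The product end comes with a reaction energy in electronic energy between the minima at the two ends of the path at B3LYP/def2-SVP//B3LYP-D3(BJ)/def2-SVP in the gas phase that comes to 32.7 kcal/mol.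

What does the next level in line say? The step then has a 68.9 kcal/mol barrier in electronic energy above the minimum at the reactant end of the path at M06-2X/def2-TZVP//B3LYP-D3(BJ)/def2-SVP in the gas phase. In terms of the difference, set against B3LYP-D3(BJ)/def2-SVP, M06-2X/def2-TZVP//B3LYP-D3(BJ)/def2-SVP raises the barrier, counted from the minimum at the reactant end of the path, by 1.7 kcal/mol, both in electronic energy in the gas phase. For the product this level returns a reaction energy in electronic energy between the minima at the two ends of the path at M06-2X/def2-TZVP//B3LYP-D3(BJ)/def2-SVP in the gas phase that comes to 30.9 kcal/mol.

One level remains to be questioned. With it the step shows a 68.8 kcal/mol barrier in electronic energy above the minimum at the reactant end of the path at ωB97M-V/def2-TZVP//B3LYP-D3(BJ)/def2-SVP in the gas phase, and the two ends of the path are separated by a reaction energy in electronic energy between the minima at the two ends of the path at ωB97M-V/def2-TZVP//B3LYP-D3(BJ)/def2-SVP in the gas phase that comes to 32.4 kcal/mol. As for the barrier's displacement, set against B3LYP-D3(BJ)/def2-SVP, ωB97M-V/def2-TZVP//B3LYP-D3(BJ)/def2-SVP raises the barrier, counted from the minimum at the reactant end of the path, by 1.6 kcal/mol, both in electronic energy in the gas phase.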